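In `C[C:2](=[CH2:5])[NH:9][CH:4](C)[CH3:8]>>C/[C:2]([CH2:5][CH3:8])=[NH+:9]/[CH-:4]C` the bond to be made is C8-C5 and the bond to be broken is C4-C8. What changes in this step is this: a carbon-carbon bond forms, a carbon-carbon bond breaks, a carbon-nitrogen single bond becomes a double bond and a carbon-carbon double bond becomes a single bond; the class of this step holds steps that start from one molecule, taken from a public data set and computed anew, that share one pattern of such changes with it. The class takes in which changing bonds share an atom and leaves out all else in a structure; in size the members go up to 9 non-hydrogen atoms. The reactant is a neutral, open-chain secondary enamine. Its nitrogen, N9, carries one hydrogen and two carbon substituents. One of these is the vinylic carbon C2, which also bears a methyl group and is doubly bound to the terminal methylene carbon C5. The other is the isopropyl methine carbon C4, which bears one hydrogen, an unlabelled methyl group and the labelled methyl group C8. The labelled atoms run in a chain from C5 through C2 and N9 to C4, with C8 attached at C4. In the step, C8 passes from C4 to C5, at the opposite end of that chain, and C2-C5 drops to a single bond. The product is an azomethine ylide, drawn with separated formal charges. In it, C5 is a methylene group bearing C8, an ethyl group on C2. C2 now carries its double bond to the nitrogen. N9 bears the formal positive charge, and C4, with one hydrogen and one methyl group, bears the formal negative charge. Both barriers are electronic energies in the gas phase, counted from the minimum at the reactant end of the path, on geometries from B3LYP-D3(BJ)/def2-SVP. This step's barrier is 76.7 kcal/mol at B3LYP-D3(BJ)/def2-SVP and 83.1 kcal/mol at ωB97M-V/def2-TZVP: it moves by +6.4 kcal/mol. Its class, 38 steps computed alike, has a median of +5.1 kcal/mol for that change, with eight of ten from +2.8 kcal/mol to +7.4 kcal/mol: this step lies inside that span. Take the barrier at B3LYP-D3(BJ)/def2-SVP of a next step computed alike and add the median of its class; the barrier at ωB97M-V/def2-TZVP should lie within 2.3 kcal/mol of that: in the class itself that held for eight of ten or more of the steps. This step's own barriers, 76.7 kcal/mol at B3LYP-D3(BJ)/def2-SVP and 83.1 kcal/mol at ωB97M-V/def2-TZVP, differ by 6.4 kcal/mol; the sum with the median, 81.8 kcal/mol, is 1.3 kcal/mol off, within the allowance. The 38 steps counted include this step.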